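Which bonds does the step `CN(C)[C:2]([O:8][CH2:9][CH:5]=[CH2:7])=[S:6]>>CN(C)[C:2](=[O:8])[S:6][CH2:7][CH:5]=[CH2:9]` make and break, and what barrier does it have? S6-C7 has to form and O8-C9 has to break. As drawn, from left to right, this step is a concerted [3,3] rearrangement of an O-allylic thiono compound to the S-allylic thiolo compound. In the reactant, C2 bears the dimethylamino group, a double bond to S6 and a single bond to O8. O8 carries the allyl chain: the methylene carbon C9, then C5, which bears one hydrogen, then the terminal methylene carbon C7, joined to C5 by a double bond. C2-O8 rises to a double bond and S6-C2 drops to a single bond, while C5-C7 drops to a single bond and C9-C5 rises to a double bond. New in the product is the link from sulfur to the allyl chain through C7, and C9 is now a terminal methylene carbon. Counted from the reactant at its lowest located minimum: electronic energies, gas phase, geometries from B3LYP-D3(BJ)/def2-SVP throughout. At B3LYP-D3(BJ)/def2-SVP this step's barrier is 28.0 kcal/mol, at B3LYP-D3(BJ)/def2-TZVP 26.5 kcal/mol: a move by -1.5 kcal/mol. Over 201 steps of the class, computed alike, that change has a median of -1.4 kcal/mol; its middle eight tenths run from -2.1 kcal/mol to -0.8 kcal/mol: this step lies inside that span. Add the class's median to a barrier at B3LYP-D3(BJ)/def2-SVP: in eight of ten or more of these steps the sum lay within 0.7 kcal/mol of the barrier at B3LYP-D3(BJ)/def2-TZVP; on a next step of the class allow for as much. With nothing added this step's barrier at B3LYP-D3(BJ)/def2-SVP lies 1.5 kcal/mol from the one at B3LYP-D3(BJ)/def2-TZVP; the class's median brings it to 26.6 kcal/mol, which is 0.1 kcal/mol off: within the allowance. This step is one of the 201 steps counted.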